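`c1ccc([C:1]#[N+:9][S-:8])cc1.COC(=O)[CH:4]=[CH2:7]>>COC(=O)[C@H:4]1[S:8][N:9]=[C:1](c2ccccc2)[CH2:7]1`

`[CH:1]#[N+:9][S-:8].COC(=O)[CH:4]=[CH2:7]>>COC(=O)[C@H:4]1[S:8][N:9]=[CH:1][CH2:7]1`

Taken from left to right as drawn, the one reaction is a 1,3-dipolar cycloaddition of a nitrile sulfide to an alkene and so is the other.

One change separates the two reactions: the phenyl member has a phenyl group on C1 where the hydrogen member has a hydrogen atom. On the left-hand side of each stand two molecules. One is the nitrile sulfide, a chain of three atoms, C1, N9 and S8, with a triple bond C1-N9, a positive formal charge on N9 and a negative formal charge on S8. The other is the alkene, with a methyl ester group on C4 and C7 as its methylene end, joined to C4 by a double bond. On the right-hand side of each stands one molecule, a five-membered ring of C1, N9, S8, C4 and C7, with no formal charges. Two bonds are new there, in both members: C1-C7 forms between the end carbon of the nitrile sulfide and the methylene end, and S8-C4 forms between the sulfur and the carbon bearing the ester group. C7-C4 drops to a single bond. C1-N9 is a double bond on the right-hand side. No pair of atoms bonded on the left-hand side is parted. The changed group sits directly on C1, an atom whose bonds change: on the left-hand side at the carbon end of the nitrile sulfide, on the right-hand side on the ring carbon that carries C1-N9 and C1-C7.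

A reaction energy is, for both members, the difference between the separate, relaxed molecules of the two sides, left-hand side subtracted from right-hand side; a difference of 1.0 kcal/mol or less is too close to call; above that, the lower reaction energy is the more negative or less positive one; neither the kind of energy nor the level changes: each number is an electronic reaction energy at B3LYP-D3(BJ)/def2-SVP; the same structures, those optimised in the gas phase, are used in both media. The reaction energies in the gas phase are -43.7 kcal/mol (the phenyl member) and -46.2 kcal/mol (the hydrogen member): a difference of 2.5 kcal/mol, and the hydrogen member lies lower. In a conductor-like polarizable continuum model of toluene the phenyl member shows a reaction energy of -42.6 kcal/mol, the hydrogen member one of -44.9 kcal/mol: the hydrogen member is lower in reaction energy by 2.3 kcal/mol. The hydrogen member's reaction energy less the phenyl member's equals the energy of an exchange on paper, in which the hydrogen member's reaction runs forwards and the phenyl member's backwards. On going from the gas phase to the conductor-like model of toluene the reaction energy of the phenyl member shifts by +1.1 kcal/mol, the one of the hydrogen member by +1.3 kcal/mol; the difference between the two changes by 0.2 kcal/mol, from -2.5 kcal/mol to -2.3 kcal/mol. Within the class (1,131 counted pairs from 621 reactions), this change of medium shifts a reaction energy by 1.4 kcal/mol and the difference within a pair by 0.4 kcal/mol, median sizes; in eight pairs out of ten the difference changes by at most 0.8 kcal/mol; a lower member can be named in the gas phase in 879 pairs: in the conductor-like model of toluene the same member is lower in 854, the other in 1, and the call is too close in 24; that count includes this pair. For one more pair from the class, the difference in the gas phase serves as the estimate in the conductor-like model of toluene, to within 0.8 kcal/mol eight times out of ten; the ranking is kept in 854 of 879 ranked pairs; for a single reaction energy the median shift is 1.4 kcal/mol, two times the difference's 0.4 kcal/mol or more; the 0.8 kcal/mol reflects how the differences scatter, not how accurate the continuum model is. This pair's own difference changes by 0.2 kcal/mol between the two settings, within the rule's 0.8 kcal/mol; the ranking is the same both times: the hydrogen member lies lower in the gas phase and in the conductor-like model of toluene.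

How often such an estimate holds was counted on some computed cases of the class; for further cases it may hold less often.

B3LYP-D3(BJ)/def2-SVP puts the gas-phase reaction energies too high: on the same geometries ωB97M-V/def2-TZVP gives -51.4 kcal/mol for the phenyl member and -53.1 kcal/mol for the hydrogen member.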